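In the reactant, `CCC[C:7]#[N+:10][CH-:2][C:6]1=[C:9]([CH3:3])CCC1`, a propyl group sits on C7, which is triply bonded to N10. N10 carries the formal positive charge, and its other neighbour, C2, carries the formal negative charge and one hydrogen. C2 is attached to C6 of a five-membered carbocycle, whose ring double bond joins C6 to C9. C9 bears the methyl group C3, and H3 is one of the three hydrogens of that methyl group. The product is `CCC/[CH:7]=[N:10]/[CH:2]=[C:6]1/CCC[C:9]1=[CH2:3]`. The step drawn here, read from left to right, is a [1,6] shift of hydrogen from a methyl group, cis to the dipole on the far carbon of the vinyl group, to the nitrile carbon of a C-vinyl nitrile ylide, giving a 2-azatriene. The H3-C3 bond breaks and the H3-C7 bond forms. C3-C9 rises to a double bond, which gives the ring an exocyclic methylene group at C9. C6-C2 rises to a double bond, and C9-C6 drops to a single bond. The carbon-nitrogen triple bond of the reactant is a double bond in the product, where C7 bears the former H3 and the propyl group, and the drawing carries no formal charges. The class here is one where one molecule passes through the saddle point; the barriers stand above the reactant at its lowest located minimum, and B3LYP-D3(BJ)/def2-SVP, gas phase, supplied energies, geometries and harmonic frequencies. Zero-point energy is what a molecule's vibrations keep at absolute zero; a barrier takes in its change from starting point to saddle point. A correction of -2.0 kcal/mol leads from this step's barrier of 14.1 kcal/mol in electronic energy to 12.1 kcal/mol with zero-point energy. The median of the corrections over 166 counted steps of this class is -2.2 kcal/mol; between -2.5 kcal/mol and -2.0 kcal/mol lie four of five; the step told here lies at the upper end of that range. An estimate for a further step of the class: its electronic barrier with 2.2 kcal/mol taken off, give or take 0.3 kcal/mol; at least four counted steps in five bear that out. Applied here the rule yields 11.9 kcal/mol, the calculation 12.1 kcal/mol; that leaves 0.2 kcal/mol, which is inside the margin.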